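In `C=[CH:9][C:5](=O)[N:6](O)[CH:8]=O` the nitrogen N6 bears a hydroxyl group and two acyl groups. One of them is the formyl group at C8, whose carbon carries a hydrogen and a carbonyl oxygen. The other is the acryloyl group: its carbonyl carbon C5 is bonded to N6 on one side and to the vinyl carbon C9 on the other, and C9 is doubly bonded to a terminal methylene end. The products are `C=[CH:9][CH:8]=O` and `O=[C:5]=[N:6]O`. Reading the two sides against each other, the vinyl group passes from C5 to C8: C5-C9 breaks, N6-C8 breaks, and C8-C9 forms. N6-C5, drawn single in the reactant, rises to a double bond in the fragment that keeps the hydroxyl group on N6. The reacting atoms C5, N6, C8 and C9 form a ring of four atoms at the saddle point.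

Two questions are open once the bond changes are laid out. How high is the barrier of such an exchange, and how does that number depend on the level chosen to evaluate it? For everything below, the level is B3LYP-D3(BJ)/def2-SVP in the gas phase and the energies are given in electronic energy, unless something else is named; a barrier is counted from the minimum at the reactant end of the path. The saddle point and the minima on both sides of it were optimised at that level, and every other level enters as a single point on those structures.

For the climb, the calculation finds a barrier in electronic energy above the minimum at the reactant end of the path at B3LYP-D3(BJ)/def2-SVP in the gas phase that comes to 72.3 kcal/mol. The two product fragments lie at a reaction energy in electronic energy between the minima at the two ends of the path at B3LYP-D3(BJ)/def2-SVP in the gas phase that comes to 22.1 kcal/mol.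

The next level in turn yields a barrier in electronic energy above the minimum at the reactant end of the path at M06-2X/def2-TZVP//B3LYP-D3(BJ)/def2-SVP in the gas phase that comes to 75.6 kcal/mol. Expressed as a shift, going from B3LYP-D3(BJ)/def2-SVP to M06-2X/def2-TZVP//B3LYP-D3(BJ)/def2-SVP, in electronic energy in the gas phase, raises the barrier, counted from the minimum at the reactant end of the path, by 3.3 kcal/mol. Its value for the step as a whole is a reaction energy in electronic energy between the minima at the two ends of the path at M06-2X/def2-TZVP//B3LYP-D3(BJ)/def2-SVP in the gas phase that comes to 26.4 kcal/mol.

The remaining level returns a barrier in electronic energy above the minimum at the reactant end of the path at ωB97M-V/def2-TZVP//B3LYP-D3(BJ)/def2-SVP in the gas phase that comes to 74.6 kcal/mol, and beside it stands a reaction energy in electronic energy between the minima at the two ends of the path at ωB97M-V/def2-TZVP//B3LYP-D3(BJ)/def2-SVP in the gas phase that comes to 25.5 kcal/mol. Against the geometry's own level, going from B3LYP-D3(BJ)/def2-SVP to ωB97M-V/def2-TZVP//B3LYP-D3(BJ)/def2-SVP, in electronic energy in the gas phase, raises the barrier, counted from the minimum at the reactant end of the path, by 2.3 kcal/mol.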